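Which bonds change in this step, and what should I allow for when I estimate the barrier of a next one like it?

Start with the groups around the reacting atoms in `CCOC(=O)[C:1](=[CH2:6])[C:7](C(=O)OC)=[N+:4]=[N-:3]>>CCOC(=O)[C:1]1=[C:7](C(=O)OC)[N:4]=[N:3][CH2:6]1`. C7 carries a methyl ester group and the diazo unit, with N4 bonded to C7 and N3 at the open end of that unit; N4 bears the positive formal charge and N3 the negative one. C1, the neighbour of C7, carries an ethyl ester group and is double-bonded to C6, a methylene end with two hydrogens. The step drawn here, read from left to right, is a 1,5-electrocyclisation of a vinyldiazo compound to a 3H-pyrazole.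

The chain C6, C1, C7, N4, N3 has two free ends in the reactant, and the one new bond, C6-N3, joins those ends and closes a five-membered ring. C1-C7, a single bond in the reactant, rises to a double bond, and C6-C1 and C7-N4 each drop to a single bond. The product `CCOC(=O)[C:1]1=[C:7](C(=O)OC)[N:4]=[N:3][CH2:6]1` has no formal charges: its ring holds a carbon-carbon double bond bearing one ester group on each carbon, a nitrogen-nitrogen double bond, and C6 as a methylene group between N3 and C1.

Gas phase, electronic energies, barriers from the reactant at its lowest located minimum; the geometries come from B3LYP-D3(BJ)/def2-SVP. This step's barrier is 32.1 kcal/mol at B3LYP/def2-SVP and 31.2 kcal/mol at B3LYP-D3(BJ)/def2-SVP: it moves by -0.9 kcal/mol. Computed alike, 99 steps of its class show a median move of -0.3 kcal/mol; the middle eight tenths reach from -0.7 kcal/mol to 0.0 kcal/mol: this step lies under the lower end of that span. Little comes from the class's median move, -0.3 kcal/mol, so look to the allowance; the class's median added to the barrier at B3LYP/def2-SVP estimates the barrier at B3LYP-D3(BJ)/def2-SVP for a next step computed alike, 0.4 kcal/mol being the allowance: in eight of ten cases or more a counted step stayed within the allowance. By themselves this step's two barriers differ by 0.9 kcal/mol; the sum with the median is 31.8 kcal/mol, 0.6 kcal/mol the distance left: outside the allowance. This step is one of the 99 steps counted.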